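What has to be made and broken to get from the left side to the right side of `COc1ccccc1[S@@:4]([CH2:2][CH:6]=[CH2:1])=[O:3]>>COc1ccccc1[S:4][O:3][CH2:1][CH:6]=[CH2:2]`?

One bond has to be made, C1-O3, and one has to be broken, C2-S4. The step drawn here, read from left to right, is a [2,3]-sigmatropic rearrangement of an allylic sulfoxide or selenoxide (the Mislow-Evans type).

Start with the left side and read it group by group. S4 is the sulfur of the sulfoxide, and it is drawn with a defined configuration. It carries three groups: the oxygen O3, joined to it by a double bond; the methylene carbon C2, which begins the allyl chain; and a benzene ring of six carbons. That ring has a methoxy group on the carbon next to the one bearing S4. The allyl chain runs from C2 through the methine carbon C6 to the terminal methylene carbon C1, and its double bond is drawn between C6 and C1.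

Now write the reacting atoms as the chain they make in the reactant: O3, S4, C2, C6, C1. The new bond joins the two ends of this chain, and the bond that breaks lies between its second and third atoms. Three further bonds change their order in the same step. C6-C2 rises to a double bond, C1-C6 drops to a single bond, and S4-O3 drops to a single bond. At the saddle point, these reacting atoms form a ring of five atoms. The bonds of the benzene ring and the methoxy group are absent from the list of bonds that change.

The right side is a sulfenate ester. Its sulfur S4 bears two groups, O3 and the benzene ring, and the allyl chain now hangs from O3 through C1, with C2 as its terminal methylene carbon.

Counted from the reactant at its lowest located minimum; in this class one molecule passes through the saddle point; all at B3LYP-D3(BJ)/def2-SVP in the gas phase, the geometries and harmonic frequencies too. The energy that vibrations keep at absolute zero, the zero-point energy, differs between starting point and saddle point: that difference is added. The barrier goes from 12.4 kcal/mol in electronic energy to 11.7 kcal/mol with zero-point energy: by -0.7 kcal/mol. In the 114 reactions counted for this class the median correction is -0.7 kcal/mol, four in five from -1.0 kcal/mol to -0.5 kcal/mol. What to try on a further reaction of the class: take off 0.7 kcal/mol, allow a margin of 0.3 kcal/mol; at least four cases in five stayed inside that. Here: 11.7 kcal/mol with the median correction, 11.7 kcal/mol by the calculation: 0.0 kcal/mol apart, inside the margin.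

How often such an estimate holds was counted on some computed cases of the class; for further cases it may hold less often.

With the geometries unchanged, a better level, ωB97M-V/def2-TZVP, gives this step an electronic barrier of 24.5 kcal/mol.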